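`CC(C)[C:2](C)=[C:9]=O.FC(F)(F)[CH:7]=[O:4]>>CC(C)[C@:2]1(C)[C:9](=O)[O:4][C@H:7]1C(F)(F)F`

`CC(C)[C:2](C)=[C:9]=O.C[CH:7]=[O:4]>>CC(C)[C@@:2]1(C)[C:9](=O)[O:4][C@@H:7]1C`

Taken from left to right as drawn, each of the two reactions is a [2+2] cycloaddition of a ketene with a carbonyl compound to a beta-lactone.

One change separates the two drawings: the group on C7, a trifluoromethyl group in the trifluoromethyl member and a methyl group in the methyl member. Left-hand side, both members: two separate molecules. One is the same ketene, with C2 double-bonded to C9, a methyl group and an isopropyl group on C2, and a terminal oxygen on C9. The other is an aldehyde, with C7 double-bonded to O4 and carrying one hydrogen and the changed group. Right-hand side, both members: one molecule, the beta-lactone. It has a four-membered ring. Read round that ring, the atoms are C2, C9, O4 and C7, and C7 closes back onto C2. New on the right are C2-C7 and C9-O4: two bonds form, one carbon-carbon and one carbon-oxygen. C2-C9 drops to a single bond, and C7-O4 drops to a single bond. The changed group sits directly on C7 on both sides, and C7 is an atom whose bonds change: on the left it is the aldehyde carbon, on the right the ring carbon bonded to C2 and O4.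

The four numbers rest on the structures optimised at B3LYP-D3(BJ)/def2-SVP; gas phase and electronic energy are common to the four reaction energies; lower means further towards the negative; at 1.0 kcal/mol or less apart, two reaction energies are too close to call; right-hand side less left-hand side, taken between the separate, relaxed molecules of the two sides: that is either member's reaction energy.

At B3LYP-D3(BJ)/def2-SVP the reaction energy of the trifluoromethyl member is -42.4 kcal/mol and that of the methyl member -34.8 kcal/mol; the trifluoromethyl member's reaction energy is the lower of the two, by 7.6 kcal/mol.

The trifluoromethyl member has a reaction energy of -33.8 kcal/mol at B3LYP-D3(BJ)/def2-TZVP, the methyl member one of -28.0 kcal/mol, so that the trifluoromethyl member lies 5.8 kcal/mol lower.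

Run the methyl member's reaction forwards and the trifluoromethyl member's backwards, on paper: the energy of that exchange is the methyl member's reaction energy less the trifluoromethyl member's.

The step from B3LYP-D3(BJ)/def2-SVP to B3LYP-D3(BJ)/def2-TZVP changes the reaction energy of the trifluoromethyl member by +8.6 kcal/mol and that of the methyl member by +6.8 kcal/mol; that takes the difference from +7.6 kcal/mol to +5.8 kcal/mol: a change of 1.8 kcal/mol.

In this class, where 461 pairs of 357 reactions are counted, one reaction energy shifts by 6.2 kcal/mol and a pair's difference by 0.4 kcal/mol (median sizes); in eight pairs out of ten the difference changes by 1.1 kcal/mol at most; of 393 pairs with a lower member at B3LYP-D3(BJ)/def2-SVP, that member is still the lower at B3LYP-D3(BJ)/def2-TZVP in 382, the other one in none, and the call is too close in 11; this pair is one of the pairs counted for the class.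

For one more pair from the class, the difference at B3LYP-D3(BJ)/def2-SVP is kept as the estimate at B3LYP-D3(BJ)/def2-TZVP, with 1.1 kcal/mol either way covering eight cases out of ten; the lower member stays the lower in 382 of 393 pairs that can be ranked; single reaction energies are shifted at least twice as much, 6.2 kcal/mol against 0.4 kcal/mol in the median; what is measured is the change of level, not the error of either level.

This pair: a change of 1.8 kcal/mol in the difference, outside the 1.1 kcal/mol that covers eight pairs in ten; the ranking is the same both times: the trifluoromethyl member lies lower at B3LYP-D3(BJ)/def2-SVP and at B3LYP-D3(BJ)/def2-TZVP.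

How often such an estimate holds was counted on some computed cases of the class; for further cases it may hold less often.

B3LYP-D3(BJ)/def2-TZVP puts the reaction energies too high: on the same geometries ωB97M-V/def2-TZVP gives -42.2 kcal/mol for the trifluoromethyl member and -35.8 kcal/mol for the methyl member.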